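Begin at the reactant end of the path, before any bond has started to change. The reaction in front of you, with its reacting atoms labelled, is `CO[B:5](OC)[CH2:6][C:2](c1cccc(Cl)c1)=[O:4]>>CO[B:5](OC)[O:4][C:2](c1cccc(Cl)c1)=[CH2:6]`. The step drawn here, read from left to right, is a 1,3-shift of boron from carbon to oxygen in an alpha-boryl ketone.

What do you have on the left? Read the structure outward from boron. B5 carries two methoxy groups and one carbon, C6. That carbon is a methylene group with two hydrogens, and its other neighbour is C2. C2 is the carbonyl carbon: it holds O4 by a double bond, and its third neighbour is a benzene ring with a chlorine in the meta position. The reacting atoms therefore run in a chain, B5, C6, C2, O4, with boron at one end and oxygen at the other.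

And on the right? Boron now stands at the other end of that chain. B5 carries three oxygens: the two methoxy oxygens and O4. No carbon remains on it. C2 holds O4 by a single bond and C6 by a double bond, and C6 is now a methylene end.

Which bonds change? The new bond B5-O4 forms, and B5-C6 breaks. In the same step, C2-O4 drops to a single bond, and C6-C2 rises to a double bond.

Now count neighbours, atom by atom. B5 has three on the left and three on the right. C2 also has three on both sides. C6 goes from four neighbours to three, and O4 goes from one to two.

What stays where it was? The two methoxy groups stay on B5, and the chlorinated ring stays on C2, with its chlorine in the same position on both sides of the arrow. C6 bears nothing but its two hydrogens, in the reactant and in the product alike. Neither structure carries a formal charge.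

So what is left to ask? Where on the way from one structure to the other does the saddle point lie? The calculation traced the path from that saddle point down to both ends, and the two bonds at boron can be read along it. A bond's progress is the share made of its change in Wiberg bond order from end to end of the path; the energies, electronic, in the gas phase, at B3LYP-D3(BJ)/def2-SVP, count from the minimum at the reactant end of the path. 29.2 kcal/mol up to the saddle point, -9.4 kcal/mol from end to end of the path. At the saddle point B5-O4 measures 1.58 Å (bond order 0.64) and B5-C6 measures 1.89 Å (bond order 0.50). The 32 steps of its class, computed alike, have a median of 52% for how far the two forming and breaking bonds have come at the saddle point, and eight of ten lie between 50% and 54%; here it is 54% on the mean: this step lies at the upper edge of that span, within a point of its end. Of these steps the half with a reaction energy of -14.0 kcal/mol or under has its saddle points at a median of 51%, the other half at 52%: within a point of each other: in this class the two halves do not part; this step is of the less downhill half. Beside two other classes computed alike, from the most downhill on, each with its median reaction energy and the median of how far the bonds have come at its saddle points: a retro-Diels-Alder loss of dinitrogen from the bicyclic adduct of an azine and an alkene, 208 steps: -35.3 kcal/mol, 39%; this step's class, 32 steps: -14.0 kcal/mol, 52%; an uncatalysed transfer of two hydrogens from an alcohol to a carbonyl group, 40 steps: +5.8 kcal/mol, 51%. Within 2 points of the median of this step's class: there lie eight of ten or more of its steps, and so much a next step of the class has to allow for.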